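The ring of atoms in which the bonds change belongs to succinic anhydride, and the step as drawn reads `O=[C:9]1[O:1][C:6](=O)C[CH2:4]1>>O=[C:6]1C[CH2:4]1.O=[C:9]=[O:1]`.

The steps of one class all share one pattern of changing bonds between the same elements; in this step a carbon-carbon bond forms, a carbon-carbon bond breaks, a carbon-oxygen bond breaks and a carbon-oxygen single bond becomes a double bond; the members are steps that start from one molecule, taken from two public data sets and computed anew. The sorting looks at the changing bonds and at which of them share an atom, at nothing beyond in the molecule; the members hold up to 10 non-hydrogen atoms.

Which atoms make up that ring? It has five members: C9, O1, C6, an unlabelled methylene carbon and C4. O1 is the ring oxygen and links the two carbonyl carbons C9 and C6, each of which bears an oxygen outside the ring by a double bond. C4 is a methylene carbon with two hydrogens; it is bonded to C9, and the unlabelled methylene joins it to C6.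

Which bonds change? C4-C6 forms. C4-C9 breaks, and so does C6-O1, which opens the drawn ring at two places. C9-O1 rises to a double bond. At the saddle point the reacting atoms C4, C6, O1 and C9 form a ring of four atoms.

What is new in the products? The new bond C4-C6 closes a three-membered ring of C4, C6 and the unlabelled methylene: cyclopropanone, `O=[C:6]1C[CH2:4]1`, with C6 as its carbonyl carbon. C9 now bears two double bonds to oxygen, one of them to O1, in carbon dioxide, `O=C=O`.

In this class one molecule passes through the saddle point; its barriers here are measured from the minimum at the reactant end of the path, at B3LYP-D3(BJ)/def2-SVP, gas phase, on that level's own geometries and harmonic frequencies. The energy that vibrations keep at absolute zero, the zero-point energy, differs between starting point and saddle point: that difference is added to the electronic barrier. A correction of -3.8 kcal/mol leads from this step's barrier of 79.7 kcal/mol in electronic energy to 75.9 kcal/mol with zero-point energy. 101 of this class's steps give a median correction of -3.2 kcal/mol; their middle four fifths span -4.4 kcal/mol to -2.2 kcal/mol; the step told here lies inside that range. A margin of 1.2 kcal/mol around the electronic barrier less 3.2 kcal/mol took in at least four in five of these steps: keep it for a further step. Tried on this step: 79.7 kcal/mol with 3.2 kcal/mol taken off comes to 76.5 kcal/mol; the calculation gives 75.9 kcal/mol: 0.6 kcal/mol off, inside the margin.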